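`CC(=O)[N-:8][N+:5](C)=[CH2:1].Fc1ccc([C:7]#[CH:6])cc1>>CC(=O)[N:8]1[N:5](C)[CH2:1][C:7](c2ccc(F)cc2)=[CH:6]1`

`CC(=O)[N-:8][N+:5](C)=[CH2:1].COB(OC)[C:7]#[CH:6]>>COB(OC)[C:7]1=[CH:6][N:8](C(C)=O)[N:5](C)[CH2:1]1`

One class holds both reactions shown: taken from left to right as drawn, either one is a 1,3-dipolar cycloaddition of an azomethine imine to an alkyne.

Same in both: the left-hand side holds the azomethine imine `CC(=O)[N-:8][N+:5](C)=[CH2:1]`. C1 is its methylene end, double-bonded to N5; N5 carries a methyl group and the formal plus charge, and N8 carries an acetyl group and the formal minus charge. Next to it on the left stands a terminal alkyne, C7 triple-bonded to C6, with the hydrogen on C6. Each right-hand side is one uncharged molecule with a five-membered ring. Going round the ring: N8, N5, C1, C7, C6, and back to N8. The new bonds, identical in the two members, are C1-C7 and N8-C6. C1-N5 drops to a single bond, and C7-C6 drops to a double bond. The formal charges on N5 and N8 are gone.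

The one changed group is the one on C7: a 4-fluorophenyl group in the 4-fluorophenyl member, a dimethoxyboryl group in the dimethoxyboryl member. C7 is itself an atom whose bonds change, and the group sits directly on it on both sides: on an alkyne carbon on the left, on a ring carbon on the right. In the 4-fluorophenyl member a benzene ring carbon is bonded to C7, with the fluorine para to that carbon. In the dimethoxyboryl member boron is bonded to C7 and carries the two methoxy groups.

A difference of 1.0 kcal/mol or less is too close to call; above that, the lower reaction energy is the more negative or less positive one; the four numbers rest on the structures optimised at B3LYP-D3(BJ)/def2-SVP, on which the harmonic frequencies are computed at the same level; one definition serves both members: right-hand side less left-hand side, taken between the separate, relaxed molecules of the two sides; the four reaction energies are computed at B3LYP-D3(BJ)/def2-SVP for the gas phase; in the free energies the temperature is 298.15 K and each molecule is an ideal gas at 1 atm; a product that is one molecule has less free motion than the two reactants had, and only the free energy counts that loss of entropy.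

The 4-fluorophenyl member has a reaction energy of -65.8 kcal/mol in electronic energy, the dimethoxyboryl member one of -63.3 kcal/mol; the 4-fluorophenyl member's reaction energy is the lower of the two, by 2.5 kcal/mol.

In free energy the 4-fluorophenyl member shows a reaction energy of -48.1 kcal/mol, the dimethoxyboryl member one of -44.3 kcal/mol; the 4-fluorophenyl member's reaction energy is the lower of the two, by 3.8 kcal/mol.

The dimethoxyboryl member's reaction energy less the 4-fluorophenyl member's equals the energy of an exchange on paper, in which the dimethoxyboryl member's reaction runs forwards and the 4-fluorophenyl member's backwards.

The step from electronic energy to free energy changes the reaction energy of the 4-fluorophenyl member by +17.7 kcal/mol and that of the dimethoxyboryl member by +19.0 kcal/mol; the difference was +2.5 kcal/mol and becomes +3.8 kcal/mol: a change of 1.3 kcal/mol.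

From 92 reactions of this class 79 pairs were formed and counted: a pair's difference changes by a median of 0.7 kcal/mol, against 17.6 kcal/mol for a reaction energy alone, both as sizes; in eight pairs out of ten the change is 1.1 kcal/mol or less; 55 pairs can be ranked in electronic energy, and in free energy the ranking is unchanged in 54, reversed in none and lost, as too close, in 1; that count includes this pair.

On a further pair from this class, the difference in free energy can be put equal to the one in electronic energy, a rule that is off by 1.1 kcal/mol or less eight times out of ten; the ranking is kept in 54 of 55 ranked pairs; single reaction energies are shifted at least twice as much, 17.6 kcal/mol against 0.7 kcal/mol in the median; whether the harmonic treatment is right in itself, these counts do not say.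

Held against that rule, this pair's difference changes by 1.3 kcal/mol, outside the rule's 1.1 kcal/mol; and the 4-fluorophenyl member keeps the lower reaction energy from electronic energy to free energy.

How often such an estimate holds was counted on some computed cases of the class; for further cases it may hold less often.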